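`CO[C:8](=O)[C@@:7]1(C)[CH:4]=[CH:2][C:1](C(C)C)=[CH:5]1`

Notes to self: read the structures before anything else. The ring carbon C7 is saturated and carries a methyl group and the ester group, whose carbonyl carbon is C8. Next to C7 stands C5, an alkene carbon with one hydrogen, and C5 is bonded to C1, which carries the isopropyl group. C7 has a second ring neighbour, C4, and C4 and C2 each hold one hydrogen and complete the ring with C1.

Drawn out, the step is `CO[C:8](=O)[C@@:7]1(C)[CH:4]=[CH:2][C:1](C(C)C)=[CH:5]1>>CO[C:8](=O)[C@H:5]1[C:7](C)=[CH:4][CH:2]=[C:1]1C(C)C`. The step drawn here, read from left to right, is a [1,5]-sigmatropic shift of an acyl group around a cyclopentadiene ring.

Reading the two sides: C8-C7 breaks and C8-C5 forms. In the ring, C7-C4 and C1-C2 each rise to a double bond, while C5-C1 and C2-C4 each drop to a single bond. C5 ends up saturated, with the ester group and one hydrogen, and C7 becomes an alkene carbon that keeps the methyl group.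

The forecaster thought the ester group would migrate well, since its carbonyl could spread charge over the carbon-oxygen double bond at the transition state. It thought that loosening C8-C7 would help keep the barrier down. The forecaster pictured a single bridged transition state with C8 between C7 and C5, and it expected that transition state to be central. Neither bond should lead there. The two bonds should change together, and the path should run in one stage.

Housekeeping before the path: unless something else is named, an energy here is an electronic energy at B3LYP-D3(BJ)/def2-SVP in the gas phase, and a barrier is counted from the minimum at the reactant end of the path. Charges are IAO charges and bond orders are Wiberg bond orders in the IAO basis.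

Take C8-C5 and C8-C7, the two bonds to watch: 3% into the stretch of the path in which the bonds change, the electronic energy at B3LYP-D3(BJ)/def2-SVP in the gas phase stands at 8.8 kcal/mol above the minimum at the reactant end of the path; C8-C5 is 2.25 Å long (bond order 0.06), C8-C7 is 1.56 Å long (0.87). Same two bonds again: 50% into that stretch the energy stands at 28.0 kcal/mol; C8-C5 is 1.86 Å long (bond order 0.43), C8-C7 is 1.84 Å long (0.48). The point at 50% of that stretch is not the path's end: its energy stands 32.4 kcal/mol above the minimum at the product end of the path. The step shows a reaction energy in electronic energy between the minima at the two ends of the path at B3LYP-D3(BJ)/def2-SVP in the gas phase that comes to -4.4 kcal/mol.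

Where does the transition state lie? The transition state comes at 51% of the stretch of the path in which the bonds change. The blind forecast that the transition state would be central holds: the two forming and breaking bonds have made 49% of their change in bond order at the transition state, on average: by that measure (under 40% early, over 60% late) it is central; where it lies on the way, in per cent of the stretch, is another measure.

Do C8-C7 and C8-C5 change together, or one after the other? The blind forecast that the two bonds would change together along the path holds: along the path C8-C7 and C8-C5 change together. The forecast that the path would run in one stage holds: the path runs in one stage.

How high is the climb? The calculation gives a barrier of 31.1 kcal/mol in electronic energy above the minimum at the reactant end of the path at ωB97M-V/def2-TZVP//B3LYP-D3(BJ)/def2-SVP in the gas phase. The path's own profile has a barrier of 28.1 kcal/mol in electronic energy above the minimum at the reactant end of the path at B3LYP-D3(BJ)/def2-SVP in the gas phase. The blind forecast of 24.0 kcal/mol for the barrier in electronic energy above the minimum at the reactant end of the path at B3LYP-D3(BJ)/def2-SVP in the gas phase was 4.1 kcal/mol too low.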